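Could you walk me through `CC[n:7]1[n:2][c:5](-c2cccnc2)[o:1][c:8]1=O>>CC[N-:7][N+:2]#[C:5]c1cccnc1.O=[C:8]=[O:1]`: which bonds change, and how high is the barrier?

Gladly, and we start with the drawing. The ring of `CC[n:7]1[n:2][c:5](-c2cccnc2)[o:1][c:8]1=O` has five atoms: O1, C5, N2, N7 and C8. C5 carries a pyridyl ring, N7 carries an ethyl group, and C8 carries a carbonyl oxygen outside the ring. N2 bears no substituent and sits between C5 and N7, while O1 sits between C5 and C8. Two ring bonds break, C5-O1 and N7-C8. O1 stays on C8, and these two atoms leave with the carbonyl oxygen as `O=C=O`. What remains is `CC[N-:7][N+:2]#[C:5]c1cccnc1`, drawn with a negative charge on N7 and a positive charge on N2.

As drawn, from left to right, this step is a loss of carbon dioxide from a 1,3,4-oxadiazol-2(3H)-one to a nitrile imine.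

What would one expect from these structures alone? The forecaster reasoned that the pyridyl ring on C5 should stabilise the new carbon end of the nitrile imine by conjugation. It expected the lone pair on N2 to push electron density into C5 and so expel O1. The forecaster concluded that C5-O1 would stretch first and that N7-C8 would lag behind. It pictured a carboxylate-like carbon on N7 that would then loosen its bond while straightening. The forecaster expected one concerted passage with no intermediate. The forecaster judged that the step would be uphill in electronic energy and that a late transition state should go with it. On the barrier the forecaster reasoned that the pyridyl conjugation would help slightly.

Now to the calculation. Throughout, the level is B3LYP-D3(BJ)/def2-SVP in the gas phase, the energies are given in electronic energy and a barrier is counted from the minimum at the reactant end of the path, unless something else is named. For the bonds, the bond orders are of Wiberg's kind, in the IAO basis.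

Begin the walk at C5-O1 and N7-C8, the two bonds that break. 26% of the way along the stretch of the path in which the bonds change, the electronic energy at B3LYP-D3(BJ)/def2-SVP in the gas phase lies 42.8 kcal/mol above the minimum at the reactant end of the path; C5-O1 measures 1.97 Å (bond order 0.56), N7-C8 measures 1.46 Å (0.93).

Where does the transition state lie? The transition state is reached at 55% of the stretch of the path in which the bonds change.

How far have the two bonds come there? The blind forecast that the transition state would be late holds: early or late is judged here by the bond orders: on average the two breaking bonds have come 69% of their way at the transition state (early under 40%, late over 60%), which makes it late; the place on the way, in per cent of the stretch, is a second measure.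

Do C5-O1 and N7-C8 change together or one after the other? The blind forecast that C5-O1 would change before N7-C8 along the path holds: along the path N7-C8 lags behind C5-O1. In figures, C5-O1 has made half of its change by 28% of the stretch of the path in which the bonds change, and N7-C8 has made half of its change by 57% of that stretch.

As for the form of the energy profile, the blind forecast that the path would run in one stage holds: the path runs in one stage.

How high is the climb? The calculation gives a 60.9 kcal/mol barrier at ωB97M-V/def2-TZVP//B3LYP-D3(BJ)/def2-SVP in the gas phase, in electronic energy, above the minimum at the reactant end of the path. The path's own energies give a 54.5 kcal/mol barrier at B3LYP-D3(BJ)/def2-SVP in the gas phase, in electronic energy, above the minimum at the reactant end of the path. The blind forecast of 37.0 kcal/mol for the barrier in electronic energy above the minimum at the reactant end of the path at B3LYP-D3(BJ)/def2-SVP in the gas phase came out 17.5 kcal/mol too low.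

Take C5-O1 and N7-C8 once more. 98% of the way along the stretch of the path in which the bonds change, the electronic energy at B3LYP-D3(BJ)/def2-SVP in the gas phase lies 48.2 kcal/mol above the minimum at the reactant end of the path; C5-O1 measures 2.94 Å (bond order 0.01), N7-C8 measures 2.23 Å (0.14).

At 98% of that stretch the path is not yet at its end: the energy there lies 6.0 kcal/mol above the minimum at the product end of the path.

Overall the calculation gives a 42.2 kcal/mol reaction energy at B3LYP-D3(BJ)/def2-SVP in the gas phase, in electronic energy, between the minima at the two ends of the path.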